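What has to happen to the bonds in `[CH3:6][OH:1].N#Cc1cccc([C:7](C(F)(F)F)=[O:5])c1>>[CH2:6]=[O:1].N#Cc1cccc([C@@H:7](C(F)(F)F)[OH:5])c1`, and what does the calculation make of the barrier of this step?

The step drawn here, read from left to right, is an uncatalysed transfer of two hydrogens from an alcohol to a carbonyl group.

H6-C7 and H1-O5 have to form, and H6-C6 and O1-H1 have to break. Let us take the two molecules on the left one at a time, and start with the alcohol, `[CH3:6][OH:1]`, which is methanol. Its carbon, C6, bears O1 and three hydrogens. H6 is one of those three, and the other two stay on C6. O1 bears C6 and H1.

The carbonyl partner, `N#Cc1cccc([C:7](=[O:5])C(F)(F)F)c1`, is a ketone. Its carbon, C7, is double-bonded to O5 and bears two further groups: a trifluoromethyl group and a six-membered benzene ring. That ring also carries a cyano group, in the position meta to C7. None of the bonds of the ring, the cyano group or the trifluoromethyl group changes.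

Now follow the two hydrogens. H6 leaves C6 and ends on C7, a passage from carbon to carbon. H1 leaves O1 and ends on O5, a passage from oxygen to oxygen. Methanol thus gives up one hydrogen from each of its two heavy atoms, and the ketone takes one on each atom of its carbonyl group. C6-O1 rises to a double bond, and C7-O5 drops to a single bond.

What is new on the right is formaldehyde, `C=O`, and the alcohol `N#Cc1cccc([C@H:7]([OH:5])C(F)(F)F)c1`, whose C7 now bears four different groups and is drawn with one configuration.

Counted from the separated molecules: electronic energies, gas phase, geometries from B3LYP-D3(BJ)/def2-SVP throughout. This step's barrier is 25.2 kcal/mol at B3LYP/def2-SVP and 20.5 kcal/mol at B3LYP-D3(BJ)/def2-SVP: it moves by -4.7 kcal/mol. Eight of ten of the 38 steps of its class computed alike show a move between -7.0 kcal/mol and -4.0 kcal/mol, with a median of -4.9 kcal/mol: this step lies inside that span. What to allow for on a next step of this class computed alike: 2.1 kcal/mol around the barrier at B3LYP/def2-SVP with the class's median added, as in eight of ten or more of these steps. This step's own sum, 20.3 kcal/mol, misses its barrier at B3LYP-D3(BJ)/def2-SVP by 0.2 kcal/mol: within the allowance. B3LYP-D3(BJ)/def2-SVP puts this step's barrier too low: on the same geometries ωB97M-V/def2-TZVP gives 29.6 kcal/mol.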